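`C/[N:1]=[N+:2](\C)[N-:9]C(=O)C(F)(F)F.Br[C:4]#[CH:6]>>C[N:1]1[N:2](C)[N:9](C(=O)C(F)(F)F)[C:4](Br)=[CH:6]1`

`C/[N:1]=[N+:2](\C)[N-:9]c1ccc(Br)cc1.Br[C:4]#[CH:6]>>C[N:1]1[N:2](C)[N:9](c2ccc(Br)cc2)[C:4](Br)=[CH:6]1`

One class holds both reactions shown: taken from left to right as drawn, either one is a 1,3-dipolar cycloaddition of an azimine to an alkyne.

One group separates the two reactions: N9 carries a trifluoroacetyl group in the trifluoroacetyl member and a 4-bromophenyl group in the 4-bromophenyl member. In the trifluoroacetyl member, the carbonyl carbon is joined to N9. In the 4-bromophenyl member, a ring carbon is joined to N9, and the group's bromine stands across the benzene ring from that carbon.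

The left-hand side of each reaction has two molecules. One is the azimine, a chain of three nitrogens, N1, N2 and N9. N1 and N2 each carry a methyl group, N2 has a formal positive charge and N9 a formal negative charge. The other is the alkyne, with bromine on C4 and hydrogen on C6. The right-hand side has one molecule, a ring of five atoms running N1, N2, N9, C4, C6, with no formal charges.

The right-hand side has two bonds that the left-hand side lacks: N1-C6 forms, and N9-C4 forms. No pair of atoms loses its bond outright. N1-N2 drops to a single bond, and C6-C4 drops to a double bond.

The changed group sits on an atom whose bonds change: on the left-hand side on N9 at the end of the nitrogen chain, on the right-hand side on N9 in the ring, between N2 and C4.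

The reaction energies compared are electronic ones, for the gas phase; reaction energies are ranked with their signs, the more negative being the lower, and not ranked at 1.0 kcal/mol or less apart; either member's reaction energy is a difference between the separate, relaxed molecules of the two sides: right-hand side less left-hand side; the structures of reactants and products were optimised once, at B3LYP-D3(BJ)/def2-SVP, and both levels use them.

For the reaction energy at B3LYP-D3(BJ)/def2-SVP the calculation returns -65.5 kcal/mol for the trifluoroacetyl member and -58.6 kcal/mol for the 4-bromophenyl member; the difference comes to 6.9 kcal/mol, and the lower value belongs to the trifluoroacetyl member.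

The trifluoroacetyl member has a reaction energy of -62.8 kcal/mol at ωB97M-V/def2-TZVP, the 4-bromophenyl member one of -60.4 kcal/mol: the trifluoroacetyl member is lower in reaction energy by 2.4 kcal/mol.

The 4-bromophenyl member's reaction energy less the trifluoroacetyl member's equals the energy of an exchange on paper, in which the 4-bromophenyl member's reaction runs forwards and the trifluoroacetyl member's backwards.

Putting ωB97M-V/def2-TZVP in place of B3LYP-D3(BJ)/def2-SVP shifts the trifluoroacetyl member's reaction energy by +2.7 kcal/mol and the 4-bromophenyl member's by -1.8 kcal/mol; the difference reads +6.9 kcal/mol at B3LYP-D3(BJ)/def2-SVP and +2.4 kcal/mol at ωB97M-V/def2-TZVP and so changes by 4.5 kcal/mol.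

Within the class (570 counted pairs from 377 reactions), one reaction energy shifts by 1.6 kcal/mol and a pair's difference by 1.1 kcal/mol (median sizes); in eight pairs out of ten the difference changes by 2.0 kcal/mol at most; of 447 pairs with a lower member at B3LYP-D3(BJ)/def2-SVP, that member is still the lower at ωB97M-V/def2-TZVP in 417, the other one in 1, and the call is too close in 29; that count includes this pair.

On a further pair from this class, estimate the difference at ωB97M-V/def2-TZVP by the one at B3LYP-D3(BJ)/def2-SVP; eight times out of ten the two lie within 2.0 kcal/mol; of the 447 ranked pairs the ranking survives in 417; single reaction energies are shifted more, but less than twice as much: 1.6 kcal/mol against 1.1 kcal/mol in the median; the 2.0 kcal/mol reflects how the differences scatter, not how accurate either level is.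

Carried over unchanged, this pair's difference would be off by 4.5 kcal/mol, outside the 2.0 kcal/mol allowed; at B3LYP-D3(BJ)/def2-SVP as at ωB97M-V/def2-TZVP, the lower reaction energy belongs to the trifluoroacetyl member.

How often such an estimate holds was counted on some computed cases of the class; for further cases it may hold less often.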